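`C/[N+:8]([CH2-:6])=[CH:1]/[C:5](C)=O.C/[CH:9]=[CH:4]/OC(F)(F)F`

What, exactly, changes in this ring closure when the vinyl group on C1 gives way to an acetyl group? The acetyl member is drawn as `C/[N+:8]([CH2-:6])=[CH:1]/[C:5](C)=O.C/[CH:9]=[CH:4]/OC(F)(F)F>>C[N:8]1[CH2:6][C@@H:9](C)[C@H:4](OC(F)(F)F)[C@@H:1]1[C:5](C)=O`, and the vinyl member as `C=C/[CH:1]=[N+:8](/C)[CH2-:6].C/[CH:9]=[CH:4]/OC(F)(F)F>>C=C[C@@H:1]1[N:8](C)[CH2:6][C@@H:9](C)[C@@H:4]1OC(F)(F)F`. Read the two equations side by side before trusting any claim about them. In both, the alkene partner carries a methyl group on C9 and a trifluoromethoxy group on C4, N8 carries a methyl group, and C6 is a methylene end. In both, two bonds form, C1-C4 and C6-C9, a ring of five atoms closes, and C4-C9 and C1-N8 drop to single bonds. The one difference is the group on C1.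

Where does that group sit relative to the reacting atoms? Directly on one of them: C1 is an atom that gains a bond. Several things now have to be known. Does the barrier change at all, and in which direction? Does the new bond at C1 stand anywhere different at the transition state? Does the other new bond, at the opposite end of the dipole? And where does each step end?

An energy means nothing until its convention is fixed. The setting, unless another is named: electronic energy, ωB97M-V/def2-TZVP//B3LYP-D3(BJ)/def2-SVP, the gas phase, with a barrier measured from the separated molecules. On the barrier itself, going from the vinyl member to the acetyl member raises the barrier in electronic energy above the separated molecules at ωB97M-V/def2-TZVP//B3LYP-D3(BJ)/def2-SVP in the gas phase by 3.7 kcal/mol, from 5.4 kcal/mol to 9.1 kcal/mol.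

A barrier is a single number, and a sceptic wants the structures behind it. Any talk of how far a bond has come needs a definition as well: bond orders are Wiberg bond orders in the IAO basis, at B3LYP-D3(BJ)/def2-SVP. As for the position on the path, the transition state is early in both members. In shape, the vinyl member has an endo transition state, and the acetyl member an endo one, with its carbonyl group turned s-cis to the reacting C1-N8 double bond. Endo and exo go by the alkene's methyl group here, and not by its ether group.

The bond to ask about next is C1-C4, which closes on the atom that carries the group. How far has it come in each member? Then C6-C9, at the methylene end: how far has that one come? And how evenly do the two share the change? The two members are about the same in the mean share of their change in bond order that the two forming bonds have made, the share of its change in bond order that C1-C4 has made, the share of its change in bond order that C6-C9 has made and the synchronicity, all at the transition state.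

Where does each step end, once the ring is closed? The reaction energy in electronic energy between the separate, relaxed molecules of the two sides at ωB97M-V/def2-TZVP//B3LYP-D3(BJ)/def2-SVP in the gas phase for the acetyl member, -57.4 kcal/mol, is higher than that for the vinyl member, -69.4 kcal/mol.

One check remains on the barriers: does their comparison hang on the method behind them? The barrier in electronic energy above the separated molecules at B3LYP-D3(BJ)/def2-SVP in the gas phase for the vinyl member, 1.0 kcal/mol, is lower than that for the acetyl member, 4.7 kcal/mol.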